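`CC[C@H:4]([OH:1])[CH3:5]`

A: Look at what sits on C4 in `CC[C@H:4]([OH:1])[CH3:5]>>CC[CH:4]=[O:1].[CH4:5]`: the oxygen O1 with its hydrogen H1, the methyl carbon C5, an ethyl group and one hydrogen of its own.

B: So the ethyl group stays put on C4 from one side to the other. What has to change around it?

A: C5-H1 forms, O1-H1 breaks and C4-C5 breaks, while C4-O1 rises to a double bond. The alcohol ends up as a three-carbon aldehyde, and the methyl group leaves as methane, carrying the hydrogen that started on oxygen.

B: Where was the saddle point for this found?

A: The saddle point and the minima on both sides were optimised at B3LYP-D3(BJ)/def2-SVP. At the saddle point, the reacting atoms O1, H1, C5 and C4 form a ring of four atoms.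

B: How high does that saddle point stand, then?

A: Unless something else is named, an energy here is an electronic energy at B3LYP-D3(BJ)/def2-SVP in the gas phase, and a barrier is counted from the minimum at the reactant end of the path. For this step the calculation gives a barrier in electronic energy above the minimum at the reactant end of the path at B3LYP-D3(BJ)/def2-SVP in the gas phase that comes to 87.1 kcal/mol.

B: And the two ends of the path?

A: Between them lies a 7.9 kcal/mol reaction energy in electronic energy between the minima at the two ends of the path at B3LYP-D3(BJ)/def2-SVP in the gas phase.

B: That leaves the single points on those same geometries. What does M06-2X/def2-TZVP make of the saddle point?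

A: This step has a barrier in electronic energy above the minimum at the reactant end of the path at M06-2X/def2-TZVP//B3LYP-D3(BJ)/def2-SVP in the gas phase that comes to 88.5 kcal/mol. For the two ends, the same single points yield a 12.1 kcal/mol reaction energy in electronic energy between the minima at the two ends of the path at M06-2X/def2-TZVP//B3LYP-D3(BJ)/def2-SVP in the gas phase. In electronic energy in the gas phase, the change from B3LYP-D3(BJ)/def2-SVP to M06-2X/def2-TZVP//B3LYP-D3(BJ)/def2-SVP raises the barrier, counted from the minimum at the reactant end of the path, by 1.4 kcal/mol.

B: What about ωB97M-V/def2-TZVP, on those geometries again?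

A: Here the step has a barrier in electronic energy above the minimum at the reactant end of the path at ωB97M-V/def2-TZVP//B3LYP-D3(BJ)/def2-SVP in the gas phase that comes to 88.4 kcal/mol. Its two ends are separated by a 10.3 kcal/mol reaction energy in electronic energy between the minima at the two ends of the path at ωB97M-V/def2-TZVP//B3LYP-D3(BJ)/def2-SVP in the gas phase. In electronic energy in the gas phase, the change from B3LYP-D3(BJ)/def2-SVP to ωB97M-V/def2-TZVP//B3LYP-D3(BJ)/def2-SVP raises the barrier, counted from the minimum at the reactant end of the path, by 1.3 kcal/mol.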